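The forecaster could see the structures, the bonds that were to change, the level and the medium of the calculation, and what was asked; it could see no number of the calculation. The step before it was this one: `O=c1o[cH:9][cH:5][cH:6][cH:3]1.C[C:2](Cl)=[CH2:4]>>C[C@:2]1(Cl)[C@@H:9]2OC(=O)[C@@H:3]([CH:6]=[CH:5]2)[CH2:4]1`. As drawn, from left to right, this step is a Diels-Alder reaction of a 2-pyrone with an alkene. Partner A is `O=c1[cH:3][cH:6][cH:5][cH:9]o1`, which bears C3, C5, C6 and C9, and partner B is `[CH2:4]=[C:2](C)Cl`, which bears C2 and C4. Two bonds form, C3-C4 and C9-C2. C3 is the ring carbon next to the carbonyl group and C9 is the ring carbon bound to the ring oxygen. C4 is the methylene end of partner B, and C2 bears the chlorine and the methyl group. In the product, C6-C5 rises to a double bond, and C4-C2 drops to a single bond, as do C3-C6 and C5-C9.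

The forecaster reasoned that the ring of partner A would give up part of its conjugation and that its ester group would pull electron density out of the diene. It expected only moderate reactivity from that ring. It judged that the chlorine and the methyl group on partner B would supply no strong activation, and it concluded that the pairing would be electronically mismatched. The forecaster concluded that the barrier should stand clearly above that of a simple diene with a simple alkene.

The two forming bonds were expected to be quite unequal. The forecaster pictured C4 as the unsubstituted, open end of the alkene and as the end with the greater electron density. It mistook C3 for the more electron-poor diene terminus, which in this 2-pyrone is C9. In the forecaster's picture, bond formation at C3-C4 should therefore run ahead, with a fairly short distance at the transition state. C9-C2 was expected to lag and stay long, with the substituents on C2 disfavoring close approach. The forecaster pictured one bond as clearly ahead of the other and the ring geometry as still short of the product's, and it concluded that the transition state would be central.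

The calculation now takes over, and its energies need a convention: unless the sentence names something else, read every energy as electronic energy at M06-2X/def2-TZVP on geometries from B3LYP-D3(BJ)/def2-SVP in the gas phase and every barrier as measured from the complex of the two partners. The frontier orbitals of the two molecules offer two pairings: the gap from the HOMO of partner A to the LUMO of partner B at B3LYP-D3(BJ)/def2-SVP, 6.7 eV, is larger than the gap from the HOMO of partner B to the LUMO of partner A at B3LYP-D3(BJ)/def2-SVP, 5.0 eV. Over the whole step the calculation gives a -20.2 kcal/mol reaction energy between the minima at the two ends of the path, in electronic energy at M06-2X/def2-TZVP//B3LYP-D3(BJ)/def2-SVP in the gas phase. The climb to the transition state divides between the partners and their contact. The 21.5 kcal/mol of electronic energy to distort partner A, the 15.5 kcal/mol of electronic energy to distort partner B and the electronic interaction energy of -18.3 kcal/mol between them add up to the barrier of 18.7 kcal/mol in electronic energy above the separated molecules at B3LYP-D3(BJ)/def2-SVP in the gas phase. Taken partner by partner, the electronic distortion energy of partner B at B3LYP-D3(BJ)/def2-SVP in the gas phase, 15.5 kcal/mol, is smaller than that of partner A, 21.5 kcal/mol. The profile of the step itself has a barrier of 29.2 kcal/mol above the complex of the two partners, in electronic energy at M06-2X/def2-TZVP//B3LYP-D3(BJ)/def2-SVP in the gas phase. The blind forecast of 28.0 kcal/mol for the barrier in electronic energy above the complex of the two partners at M06-2X/def2-TZVP//B3LYP-D3(BJ)/def2-SVP in the gas phase turned out 1.2 kcal/mol too low, which counts as a hit.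

The geometry of the saddle point comes next. At the methylene end of partner B, the optimised structure has C3-C4 at 2.21 Å at the transition state, against C3-C4 at 1.56 Å at the product end of the path. The blind forecast of 2.12 Å for C3-C4 at the transition state turned out 0.09 Å too short, which counts as a hit. The substituted carbon of partner B shows C9-C2 at 2.21 Å, against C9-C2 at 1.56 Å at the product end of the path. The blind forecast of 2.52 Å for C9-C2 at the transition state turned out 0.31 Å too long.

How far have the bonds come at this point? The bond orders are of Wiberg's kind, in the IAO basis and the charges are IAO charges, at B3LYP-D3(BJ)/def2-SVP. The two new contacts carry a bond order of 0.39 for C3-C4 at the transition state and a bond order of 0.36 for C9-C2. Within the ring of partner A, the computed structure has a bond order of 1.48 for C6-C5, a bond order of 1.36 for C3-C6 and a bond order of 1.36 for C5-C9. The alkene of partner B shows a bond order of 1.45 for C4-C2. The path runs in one stage, and along the path C3-C4 and C9-C2 change together. C3-C4 and C9-C2 are about equally far along at the transition state. In terms of progress, C3-C4 stands at 41% of its change in bond order at the transition state, and C9-C2 stands at 38% of its change in bond order. In both length and progress, these bonds are more nearly equal than the forecaster expected. The two forming bonds have made 39% of their change in bond order on average. The blind forecast that the transition state would be central does not hold: the transition state is early.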